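`FC(F)(F)[C:8]([CH:5]=[C:3]=[O:10])=[O:6].C1C[C:7](=[O:9])C1>>FC(F)(F)[C:8]1=[CH:5][C:3](=[O:10])[O:9][C:7]2(CCC2)[O:6]1`

`Cl[C:8]([CH:5]=[C:3]=[O:10])=[O:6].C1C[C:7](=[O:9])C1>>Cl[C:8]1=[CH:5][C:3](=[O:10])[O:9][C:7]2(CCC2)[O:6]1`

Taken from left to right as drawn, the one reaction is a [4+2] cycloaddition of an alpha-oxoketene with a carbonyl compound to a 1,3-dioxin-4-one and so is the other.

The single change between the two reactions: the trifluoromethyl member has a trifluoromethyl group on C8 where the chloro member has a chlorine atom. The rest of this account goes for both members. The left-hand side holds two molecules. One is the alpha-oxoketene: C8 carries the group, is double-bonded to O6 and is joined to C5, and C5 is double-bonded to C3, which is double-bonded to O10. The other is cyclobutanone, whose carbonyl carbon C7 is double-bonded to O9. The right-hand side holds one molecule, with two bonds that the left-hand side lacks: O6-C7 forms, and C3-O9 forms. No link between two atoms is gone. O6-C8 drops to a single bond, C7-O9 drops to a single bond, and C5-C3 drops to a single bond, while C8-C5 rises to a double bond. The product has a six-membered ring that shares one carbon with a four-membered ring. On both sides the group sits on C8, itself an atom whose bonds change, and next to O6, one end of the new bond O6-C7.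

Reactants and products keep the structures optimised at B3LYP-D3(BJ)/def2-SVP, where their harmonic frequencies are computed as well; right-hand side less left-hand side, taken between the separate, relaxed molecules of the two sides: that is either member's reaction energy; two reaction energies within 1.0 kcal/mol of each other are too close to call; otherwise the more negative one is named as the lower; the reaction energies compared come from the single level B3LYP-D3(BJ)/def2-SVP, for the gas phase; in the free energies the temperature is 298.15 K and each molecule is an ideal gas at 1 atm; two molecules end as one in both reactions: translation and rotation are given up for vibration, a loss of entropy that the free energy counts and the electronic energy does not.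

The trifluoromethyl member has a reaction energy of -29.9 kcal/mol in electronic energy, the chloro member one of -18.8 kcal/mol; the difference comes to 11.1 kcal/mol, and the lower value belongs to the trifluoromethyl member.

The reaction energies in free energy are -9.7 kcal/mol (the trifluoromethyl member) and 1.1 kcal/mol (the chloro member), so that the trifluoromethyl member lies 10.8 kcal/mol lower.

Subtracting the trifluoromethyl member's reaction energy from the chloro member's gives the energy of a formal exchange: the chloro member's reaction forwards, the trifluoromethyl member's backwards.

Between electronic energy and free energy the shifts in reaction energy are +20.2 kcal/mol for the trifluoromethyl member, +19.9 kcal/mol for the chloro member; the difference was +11.1 kcal/mol and becomes +10.8 kcal/mol: a change of 0.3 kcal/mol.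

Within the class (824 counted pairs from 468 reactions), the median sizes are 19.7 kcal/mol for the shift of a reaction energy and 0.4 kcal/mol for the change of a difference; in eight pairs out of ten the change stays at 0.8 kcal/mol or less; a lower member is named in electronic energy in 551 pairs; in free energy that member stays lower in 498, gives way in 3, and the call is too close in 50; that count includes this pair.

For one more pair from the class, no correction is applied: the difference in electronic energy is taken over in free energy, and eight times out of ten that misses by 0.8 kcal/mol or less; the ranking is kept in 498 of 551 ranked pairs; single reaction energies are shifted at least twice as much, 19.7 kcal/mol against 0.4 kcal/mol in the median; the 0.8 kcal/mol reflects how the differences scatter, not how accurate the harmonic treatment is.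

In this pair the difference changes by 0.3 kcal/mol, within the rule's 0.8 kcal/mol; and the trifluoromethyl member keeps the lower reaction energy from electronic energy to free energy.

How often such an estimate holds was counted on some computed cases of the class; for further cases it may hold less often.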